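`[RhH2+:3]<-1(<-[P:4](C)(C)C)(<-[CH2:5]=[CH:1]1C[C@H]([C@@H]1[C@H]([C@@H](O)[C@@H](O1)n1ccc(c2c1ncnc2N)=O)O)O)(<-[P:6](C)(C)C)<-[OH]C`

The bonds that change all sit at one rhodium centre, Rh3: `[RhH2+:3]<-1(<-[P:4](C)(C)C)(<-[CH2:5]=[CH:1]1C[C@H]([C@@H]1[C@H]([C@@H](O)[C@@H](O1)n1ccc(c2c1ncnc2N)=O)O)O)(<-[P:6](C)(C)C)<-[OH]C>>[RhH+:3](<-[P:4](C)(C)C)(<-[OH]C)([C@H:1](C[C@H]([C@@H]1[C@@H](O)[C@@H](O)[C@@H](O1)n1c2ncnc(N)c2c(cc1)=O)O)[CH3:5])<-[P:6](C)(C)C`. C5-H3 forms, and Rh3-H3 and Rh3-C5 pass into an agostic contact. The change drawn is an insertion of an alkene into one rhodium-hydrogen bond of a cationic dihydride. At the start Rh3 holds two trimethylphosphine ligands and methanol. Rh3 also keeps a second hydride, and the vinyl group C1-C5, held side-on, ends a carbon chain that leads to a sugar ring bearing a fused bicyclic base. The source of geometries and energies is the neural network potential OrbMol v2.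

The forecaster worked blind, with a note on the starting form, the drawing and the kind of step, and no number. It reasoned that H3 already lay beside the alkene, that little reorganisation was needed, and that the non-directional orbital of hydrogen made the shift to C5 easy while C1 stayed on the metal. It also judged that the electron-rich phosphines and the remaining hydride pushed electron density towards the departing hydride, and that the positive charge kept the alkene electrophilic. Against this it set the bulky ring, brought near the phosphines once the metal sat on the substituted carbon, and it settled on a modest barrier. For the overall energy it weighed the new carbon-hydrogen and metal-carbon bonds against the lost metal-hydrogen bond and alkene hold, counted a cost for the open site in the product, allowed for a recovering contact from a beta hydrogen, a ring hydroxyl or methanol, and committed to a slightly exothermic step. At the saddle point it pictured H3 still strongly held by the metal while already approaching C5, with the metal-hydrogen bond only somewhat stretched.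

The alkene starts lined up with the bond from Rh3 to H3, so no turn is in the barrier. OrbMol v2 imitates ωB97M-V/def2-TZVPD, and a small network trained at that level on similar steps corrected its electronic energies. The whole is a cation with one charge, taken without a counterion. Gas-phase electronic energy is meant, measured from the first minimum. The path crosses a saddle point 2.8 kcal/mol above the start. The path was traced from one starting conformer. The guess for the barrier, 9.0 kcal/mol, came out 6.2 kcal/mol too high. The end lies 2.5 kcal/mol below the start. For end minus start the forecast stood at -4.0 kcal/mol, 1.5 kcal/mol too low. One barrier of the step, forward or back, is near the error of the method. The electronic energies contain no zero-point energy, while a hydrogen moves in this step.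

Rh3-H3 comes to 1.62 Å at the saddle point, against 1.57 Å before the step and 1.84 Å after the step. On Rh3-H3 at the saddle point the forecaster offered 1.66 Å, which is 0.04 Å too long. No length is given for C5-H3 at the transition state, where the method is less certain. C5-H3 is 1.19 Å after the step. Before the step Rh3-C5 is 2.29 Å, at the transition state 2.25 Å, after the step 2.32 Å. At the end H3 and C5 are held by Rh3 in an agostic contact that is not drawn. The alkene carbons follow the transfer: C1-C5 is 1.37 Å before the step, 1.42 Å at the saddle point and 1.49 Å after the step, and at the transition state Rh3-C1 is 2.16 Å, after the step 2.06 Å. The phosphines move too: Rh3-P4 is 2.40 Å before the step, 2.35 Å in the transition state and 2.25 Å after the step, and Rh3-P6 is 2.31 Å at the transition state, against 2.28 Å before the step and 2.37 Å after the step. Forms with the ligands rearranged were not computed.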